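Notes to self on this step, starting from the drawing: `C1CC1[N+:6](=[CH2:2])[O-:9].Fc1cc(F)cc([C:5]#[CH:4])c1>>Fc1cc(F)cc([C:5]2=[CH:4][O:9][N:6](C3CC3)[CH2:2]2)c1`. In the left partner N6 carries the cyclopropyl group and a formal positive charge. It is double-bonded to the methylene end C2 and single-bonded to O9, which has the formal negative charge. In the alkyne, C4 is the terminal carbon with its one hydrogen, and C5 carries the aryl ring with two fluorine atoms. As drawn, from left to right, this step is a 1,3-dipolar cycloaddition of a nitrone to an alkyne. Reading across to the product: C2-C5 forms and O9-C4 forms, and these close a five-membered ring of C5, C4, O9, N6 and C2. C2-N6 drops to a single bond. C5-C4 drops to a double bond.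

Open questions: how high is the barrier to making those two bonds, what is the energy between the two sides, and how far do these numbers differ from level to level?

The saddle point and the minima on both sides were optimised at B3LYP-D3(BJ)/def2-SVP in the gas phase. Every other level below is a single point on those geometries. One note on bookkeeping before any energy: the setting, unless another is named: electronic energy, B3LYP-D3(BJ)/def2-SVP, the gas phase, with a barrier measured from the separated molecules. For the climb, the calculation gives a 9.3 kcal/mol barrier above the separated molecules, in electronic energy at B3LYP-D3(BJ)/def2-SVP in the gas phase. The whole step comes with a reaction energy that comes to -51.8 kcal/mol between the separate, relaxed molecules of the two sides, in electronic energy at B3LYP-D3(BJ)/def2-SVP in the gas phase.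

Next level: M06-2X/6-311+G(d,p), as a single point. The climb here comes out as a 13.2 kcal/mol barrier above the separated molecules, in electronic energy at M06-2X/6-311+G(d,p)//B3LYP-D3(BJ)/def2-SVP in the gas phase. For the whole step this single point has a reaction energy that comes to -50.4 kcal/mol between the separate, relaxed molecules of the two sides, in electronic energy at M06-2X/6-311+G(d,p)//B3LYP-D3(BJ)/def2-SVP in the gas phase. In electronic energy in the gas phase, the change from B3LYP-D3(BJ)/def2-SVP to M06-2X/6-311+G(d,p)//B3LYP-D3(BJ)/def2-SVP raises the barrier, counted from the separated molecules, by 3.9 kcal/mol.

Then the other basis set: M06-2X/def2-TZVP, again a single point on those structures. Its climb stands at a 14.7 kcal/mol barrier above the separated molecules, in electronic energy at M06-2X/def2-TZVP//B3LYP-D3(BJ)/def2-SVP in the gas phase. The whole step now carries a reaction energy that comes to -49.3 kcal/mol between the separate, relaxed molecules of the two sides, in electronic energy at M06-2X/def2-TZVP//B3LYP-D3(BJ)/def2-SVP in the gas phase. In electronic energy in the gas phase, the change from B3LYP-D3(BJ)/def2-SVP to M06-2X/def2-TZVP//B3LYP-D3(BJ)/def2-SVP raises the barrier, counted from the separated molecules, by 5.4 kcal/mol.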